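`Fc1cc(F)cc([C:3]2=[CH:2][C@@H:6]3O[C@H:4]2[CH:8]=[CH:9]3)c1>>Fc1cc(F)cc([C:3]#[CH:2])c1.o1[cH:6][cH:9][cH:8][cH:4]1`

`COC(=O)C[C:3]1=[CH:2][C@@H:6]2O[C@H:4]1[CH:8]=[CH:9]2>>COC(=O)C[C:3]#[CH:2].o1[cH:6][cH:9][cH:8][cH:4]1`

Each of the two reactions drawn here, read from left to right, is a retro-Diels-Alder loss of an alkyne from a 7-oxanorbornadiene to a furan.

What stays the same is the skeleton: the 3,5-difluorophenyl member and the (methoxycarbonyl)methyl member both start from a six-membered carbon ring with an oxygen bridging across it. That oxygen links the bridgehead carbons C4 and C6. Two alkene bridges run between those bridgeheads: C3 and C2 form one, with C3 on C4 and C2 on C6, while C8 and C9 form the other, with C8 on C4 and C9 on C6.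

In both reactions two bonds break, C6-C2 and C4-C3, and as drawn no new bond joins two atoms that were apart. C3 and C2 leave as an alkyne, with C3-C2 drawn as a triple bond. The oxygen, C4, C8, C9 and C6 stay in one ring, the furan, which is the same product in both reactions. In that furan, C6-C9 and C8-C4 each rise to a double bond, and C9-C8 drops to a single bond.

The one group that changes sits on C3, a carbon at one end of the breaking bond C4-C3. In the 3,5-difluorophenyl member, C3 carries a benzene ring directly, with a fluorine on each of the two positions meta to that link. In the (methoxycarbonyl)methyl member, C3 carries a methylene carbon that bears a methyl ester. C2 carries a hydrogen in both. The group stays on the alkyne: the 3,5-difluorophenyl member gives an aryl alkyne, and the (methoxycarbonyl)methyl member gives an alkyne with its ester one carbon away from the triple bond.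

One set of geometries, from B3LYP-D3(BJ)/def2-SVP, serves both levels; both members' barriers are counted from the reactant at its lowest located minimum; which barrier is the lower is said only for gaps over 1.0 kcal/mol; all barriers here are electronic energies in the gas phase. For the 3,5-difluorophenyl member the barrier at B3LYP-D3(BJ)/def2-SVP is 35.0 kcal/mol, for the (methoxycarbonyl)methyl member it is 36.3 kcal/mol: the two lie 1.3 kcal/mol apart, and the 3,5-difluorophenyl member has the lower barrier. At B3LYP-D3(BJ)/def2-TZVP one finds a barrier of 33.3 kcal/mol for the 3,5-difluorophenyl member and of 34.7 kcal/mol for the (methoxycarbonyl)methyl member: the 3,5-difluorophenyl member has the lower barrier, by 1.4 kcal/mol. The 3,5-difluorophenyl member's barrier moves by -1.7 kcal/mol from B3LYP-D3(BJ)/def2-SVP to B3LYP-D3(BJ)/def2-TZVP, the (methoxycarbonyl)methyl member's by -1.6 kcal/mol; the gap, the (methoxycarbonyl)methyl member's barrier less the 3,5-difluorophenyl member's, goes from +1.3 kcal/mol to +1.4 kcal/mol: a move of 0.1 kcal/mol. Among 202 counted pairs that 157 reactions of the class form, by size, the median move is 1.6 kcal/mol for a barrier and 0.2 kcal/mol for a gap, and eight gaps of ten move by 0.4 kcal/mol or less; the order that is called at B3LYP-D3(BJ)/def2-SVP, in 95 pairs, stands at B3LYP-D3(BJ)/def2-TZVP in 87, is turned round in none and is too close to call in 8; the count takes in this pair too. When a further pair of the class is taken up, the gap at B3LYP-D3(BJ)/def2-SVP carries over to B3LYP-D3(BJ)/def2-TZVP as it is, within 0.4 kcal/mol in eight cases of ten; against a gap's 0.2 kcal/mol, a barrier's own median move is 1.6 kcal/mol: twice as much or more; what is counted is what the change of level does to a pair's gap, not the error of either level. This pair's own move of the gap, 0.1 kcal/mol, lies within the 0.4 kcal/mol that covers eight cases of ten; the pair's order holds: the 3,5-difluorophenyl member has the lower barrier at B3LYP-D3(BJ)/def2-SVP and at B3LYP-D3(BJ)/def2-TZVP.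

How often such an estimate holds was counted on some computed cases of the class; for further cases it may hold less often.

The barriers are better taken from ωB97M-V/def2-TZVP, which on the same geometries gives 41.5 kcal/mol for the 3,5-difluorophenyl member and 41.9 kcal/mol for the (methoxycarbonyl)methyl member. By those values the two barriers are too close to rank.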